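`CO[CH2:1][CH2:3][NH:9]C=O`

Note to self on the three-membered ring at the saddle point: the reacting atoms C1, C3 and H3 close that ring, and every bond that is made or lost in this step lies on it or hangs off it. The whole step is `CO[CH2:1][CH2:3][NH:9]C=O>>O=C[NH+:9]=[CH-:3].CO[CH3:1]`.

Reading the reactant `CO[CH2:1][CH2:3][NH:9]C=O` as drawn: C1 is the methylene next to the ether oxygen, C3 is the methylene next to N9, and H3 is a hydrogen on C3. N9 carries the formyl group. The products are `O=C[NH+:9]=[CH-:3]` and `CO[CH3:1]`. To get there, C1-C3 breaks, C3-H3 breaks, and C1-H3 forms, so H3 moves from C3 to its neighbour C1 while the carbon chain is cut between them. C1 leaves with H3 as part of dimethyl ether. C3 stays on N9 with a single hydrogen, drawn with a formal negative charge, and N9 is drawn with a formal positive charge. C3-N9 rises to a double bond in the drawn product.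

The saddle point and the minima on both sides were optimised at B3LYP-D3(BJ)/def2-SVP; every other level here is a single point on those geometries.

Questions to keep open. How high is the climb to that ring? How much does the number move when the dispersion term is left out, and how much when the level is changed altogether? What does the step cost from end to end?

Convention before any number: energies are given in electronic energy at B3LYP-D3(BJ)/def2-SVP in the gas phase, unless something else is named, and a barrier is counted from the minimum at the reactant end of the path.

For the barriers, the calculation gives this result: with the saddle point and the minima on both sides kept as optimised at B3LYP-D3(BJ)/def2-SVP, the barrier in electronic energy above the minimum at the reactant end of the path in the gas phase comes to 97.2 kcal/mol at B3LYP-D3(BJ)/def2-SVP, 98.0 kcal/mol at B3LYP/def2-SVP and 97.0 kcal/mol at ωB97M-V/def2-TZVP.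

Now the reaction energies, same order of levels. At the geometry's own level the calculation gives a reaction energy in electronic energy between the minima at the two ends of the path at B3LYP-D3(BJ)/def2-SVP in the gas phase that comes to 69.3 kcal/mol. Leaving out the dispersion term, it gives a reaction energy in electronic energy between the minima at the two ends of the path at B3LYP/def2-SVP//B3LYP-D3(BJ)/def2-SVP in the gas phase that comes to 69.6 kcal/mol. The third level gives a reaction energy in electronic energy between the minima at the two ends of the path at ωB97M-V/def2-TZVP//B3LYP-D3(BJ)/def2-SVP in the gas phase that comes to 67.7 kcal/mol.

Then the shifts of the barrier against the geometry's own level. For the dispersion term, at B3LYP-D3(BJ)/def2-SVP, in electronic energy, the D3(BJ) dispersion term moves the barrier, counted from the minimum at the reactant end of the path, by 0.8 kcal/mol, which counts as about the same. For the change of level, going from B3LYP-D3(BJ)/def2-SVP to ωB97M-V/def2-TZVP//B3LYP-D3(BJ)/def2-SVP, in electronic energy in the gas phase, moves the barrier, counted from the minimum at the reactant end of the path, by 0.2 kcal/mol, which counts as about the same.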